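What sits on the reacting atoms, and what sits next to them? The structures as drawn say it: `[N-:6]=[N+:5]=[O:7].FC(F)(F)c1ccc([C:1]#[CH:8])cc1>>FC(F)(F)c1ccc(-[c:1]2[o:7][n:5][n:6][cH:8]2)cc1`.

The step drawn here, read from left to right, is a 1,3-dipolar cycloaddition of nitrous oxide to an alkyne.

Which groups stand at the alkyne? C1 and C8 are joined by a triple bond. C1 carries a benzene ring, and the trifluoromethyl group stands para to the alkyne on that ring. C8 is the terminal alkyne carbon and carries one hydrogen.

What does the other molecule bring? Nitrous oxide is a chain of three atoms with no substituent: N6 at one end, N5 in the middle and O7 at the other end. Double bonds link N5 to both ends. As drawn, N6 bears a formal negative charge, N5 bears a formal positive charge and O7 bears none.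

Which atoms become bonded? Two bonds form. O7-C1 joins the oxygen end to the carbon that bears the benzene ring, and N6-C8 joins the nitrogen end to the carbon that bears the hydrogen.

What becomes of the bonds already present? O7-N5 drops to a single bond. C1-C8, the triple bond of the alkyne, drops to a double bond; it and N5-N6 are both bonds of the new ring in the product.

What does the product look like? It is a neutral molecule, and its five-membered ring consists of C1, O7, N5, N6 and C8.

Nothing was optimised in a solvent model: the gas-phase geometries are kept, and the energy in such a model is computed on them as they are; a barrier is counted from the separated molecules; barriers are told in electronic energy, at B3LYP-D3(BJ)/def2-SVP. For this step the calculation gives a barrier of 23.4 kcal/mol in the gas phase and of 25.1 kcal/mol in a conductor-like polarizable continuum model of acetonitrile: the change of medium shifts the barrier by +1.7 kcal/mol. In the class as counted, 119 steps, a median shift of +1.8 kcal/mol is found, and a span of +1.4 kcal/mol to +2.3 kcal/mol for eight of ten; this step, itself counted, lies within that span. If a further step of this class is in question, add 1.8 kcal/mol to its barrier in the gas phase to estimate the one in the conductor-like model of acetonitrile, in most cases within 0.5 kcal/mol, the farthest that the span runs from its median; such a margin leaves the continuum model's own error aside. With this step's own numbers the rule reads 23.4 kcal/mol plus 1.8 kcal/mol, or 25.2 kcal/mol; computed in the conductor-like model of acetonitrile, the barrier is 25.1 kcal/mol, a distance of 0.1 kcal/mol, inside the margin; the barrier in the gas phase, left as it is, lies 1.7 kcal/mol from the value computed in the conductor-like model of acetonitrile.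

How often such an estimate holds was counted on some computed cases of the class; for further cases it may hold less often.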